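Notes to self, structures first: `C[S@@:9]([CH2:2][C:7](Cl)=[CH2:6])=[N:5]C(=O)c1ccncc1>>C[S:9][N:5](C(=O)c1ccncc1)[CH2:6][C:7](Cl)=[CH2:2]`. S9 carries a methyl group, is doubly bonded to N5 and holds the chlorinated allyl chain through C2. Along that chain, C2 is a methylene joined to C7, C7 bears the chlorine, and C6 is the terminal methylene end of the double bond. N5 carries a carbonyl group, and that carbonyl is attached to a pyridine ring.

Comparing left and right, C6-N5 forms and C2-S9 breaks. C7-C2 rises to a double bond and C6-C7 drops to a single bond. The chlorine stays on C7, and N5 keeps its link to S9, drawn single on the right. The step drawn here, read from left to right, is a [2,3] rearrangement of an allyl sulfilimine to an N-allyl sulfenamide.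

The saddle point and the minima on both sides were optimised at B3LYP-D3(BJ)/def2-SVP in gas phase, and every other level here is a single point on those geometries. So the open questions are these. How high is the barrier at the geometry's own level? What does each of the other levels do to that number? And what happens to the reaction energy from level to level?

Here the level is B3LYP-D3(BJ)/def2-SVP in the gas phase, energies are told in electronic energy and a barrier is measured from the reactant at its lowest located minimum, save where something else is named.

Shifts come first. For this saddle point, with the basis set kept, from B3LYP-D3(BJ)/def2-SVP to B3LYP/def2-SVP//B3LYP-D3(BJ)/def2-SVP the barrier, counted from the reactant at its lowest located minimum, rises by 1.5 kcal/mol; both barriers are in electronic energy in the gas phase. For a level with another functional and another basis set, from B3LYP-D3(BJ)/def2-SVP to ωB97M-V/def2-TZVP//B3LYP-D3(BJ)/def2-SVP the barrier, counted from the reactant at its lowest located minimum, rises by 9.9 kcal/mol; both barriers are in electronic energy in the gas phase.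

Now the barriers themselves, for this one saddle point. With the saddle point and the minima on both sides kept as optimised at B3LYP-D3(BJ)/def2-SVP, the barrier in electronic energy above the reactant at its lowest located minimum in the gas phase comes to 18.3 kcal/mol at B3LYP-D3(BJ)/def2-SVP, 19.8 kcal/mol at B3LYP/def2-SVP and 28.2 kcal/mol at ωB97M-V/def2-TZVP.

Then the other end of the path, the N-allyl sulfenamide with the new bond at C6 in place. The geometry's own level has a reaction energy of -22.3 kcal/mol between the reactant and the product, each at its lowest located minimum, in electronic energy at B3LYP-D3(BJ)/def2-SVP in the gas phase. The single point with the basis set kept comes to a reaction energy of -21.2 kcal/mol between the reactant and the product, each at its lowest located minimum, in electronic energy at B3LYP/def2-SVP//B3LYP-D3(BJ)/def2-SVP in the gas phase. Last comes a reaction energy of -15.8 kcal/mol between the reactant and the product, each at its lowest located minimum, in electronic energy at ωB97M-V/def2-TZVP//B3LYP-D3(BJ)/def2-SVP in the gas phase.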